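What can be read off the structures before any energy is asked for? The diene `[CH2:7]=[CH:1]/[CH:3]=[CH:9]/Cl` carries a chlorine atom on C9, while its other end, C7, is an unsubstituted methylene. The second molecule, `CC(=O)/[CH:8]=[CH:6]/C(F)(F)F`, has an acetyl group on C8 and a trifluoromethyl group on C6. C7-C6 forms and C9-C8 forms, and the product `CC(=O)[C@H]1[C@H](C(F)(F)F)CC=C[C@@H]1Cl` holds a six-membered ring.

How high should the climb be? The forecaster reasoned that the acetyl and trifluoromethyl groups both pull electrons from the alkene and should make it a strongly activated partner. It reasoned that the chlorine should feed density toward C7, and that the pairing of the ends should therefore cost nothing extra. Against this, the forecaster expected the exo, s-cis arrangement to add something to the climb. For the reaction energy, the forecaster argued that trading two pi bonds for two sigma bonds should release much energy, and that the neighbouring substituents and the lost conjugation of the enone should temper it.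

A number needs its convention beforehand: energies are given in electronic energy at ωB97M-V/def2-TZVP//B3LYP-D3(BJ)/def2-SVP in the gas phase, unless something else is named, and a barrier is counted from the separated molecules. At the saddle point, a ring of six reacting atoms, the calculation finds a barrier in electronic energy above the separated molecules at ωB97M-V/def2-TZVP//B3LYP-D3(BJ)/def2-SVP in the gas phase that comes to 13.2 kcal/mol. On the height of that climb, the blind forecast of 18.0 kcal/mol for the barrier in electronic energy above the separated molecules at ωB97M-V/def2-TZVP//B3LYP-D3(BJ)/def2-SVP in the gas phase came out 4.8 kcal/mol too high. Between the two sides lies a -50.7 kcal/mol reaction energy in electronic energy between the separate, relaxed molecules of the two sides at ωB97M-V/def2-TZVP//B3LYP-D3(BJ)/def2-SVP in the gas phase. The blind forecast of -34.0 kcal/mol for the reaction energy in electronic energy between the separate, relaxed molecules of the two sides at ωB97M-V/def2-TZVP//B3LYP-D3(BJ)/def2-SVP in the gas phase came out 16.7 kcal/mol too high.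

Which other numbers may be called the barrier of this same saddle point? As to vibrations in their ground state, going from electronic energy to electronic energy with zero-point energy at B3LYP-D3(BJ)/def2-SVP in the gas phase raises the barrier, counted from the separated molecules, by 1.9 kcal/mol. The next kind brings a barrier in enthalpy above the separated molecules at ωB97M-V/def2-TZVP//B3LYP-D3(BJ)/def2-SVP in the gas phase that comes to 14.2 kcal/mol. After that comes a barrier in free energy (harmonic, 1 atm) above the separated molecules at ωB97M-V/def2-TZVP//B3LYP-D3(BJ)/def2-SVP in the gas phase that comes to 29.3 kcal/mol. What must be known about the soft vibrations? In the treatment after Grimme, the entropy of each vibration lies between that of a harmonic oscillator and that of a free rotor, closer to the rotor the softer the vibration, while zero-point energy and enthalpy stay harmonic. With it the computed value is a barrier in free energy (low modes after Grimme, 1 atm) above the separated molecules at ωB97M-V/def2-TZVP//B3LYP-D3(BJ)/def2-SVP in the gas phase that comes to 29.7 kcal/mol. With the other standard state one obtains a barrier in free energy (low modes after Grimme, 1 M) above the separated molecules at ωB97M-V/def2-TZVP//B3LYP-D3(BJ)/def2-SVP in the gas phase that comes to 27.8 kcal/mol.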